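Which bonds change in `CC(C)/[CH:6]=[S+:1]/[O-:7].COC(=O)[CH:9]=[CH2:8]>>COC(=O)[C@H:9]1[C@H:6](C(C)C)[S:1][O:7][CH2:8]1`, and what do I allow for on its barrier?

Two bonds have to be made, C6-C9 and O7-C8, and no bond has to break outright.

The step drawn here, read from left to right, is a 1,3-dipolar cycloaddition of a sulfine (a thiocarbonyl oxide) to an alkene.

Let us take the two molecules in turn, so that you can find each atom. The sulfine is `CC(C)/[CH:6]=[S+:1]/[O-:7]`. Its carbon, C6, carries one hydrogen and an isopropyl group and is double-bonded to S1. S1 carries the formal positive charge and a single bond to O7, and O7 carries the formal negative charge. The alkene is `COC(=O)[CH:9]=[CH2:8]`, methyl acrylate. Its C8 is a methylene end with two hydrogens, and C9 carries one hydrogen and the methyl ester group, attached through the carbonyl carbon.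

Now set the ends of the two molecules against each other. C6 of the sulfine pairs with C9, the carbon that bears the ester group, and O7 pairs with the methylene end C8. C6-S1 drops to a single bond, and C9-C8 drops to a single bond. S1-O7 is drawn single on both sides of the arrow. At the saddle point the reacting atoms form a ring of five atoms, and the arrangement is exo, with the ester carbonyl group s-trans to the reacting C9-C8 double bond.

The product, `COC(=O)[C@@H:9]1[CH2:8][O:7][S:1][C@H:6]1C(C)C`, is a neutral five-membered ring of S1, O7, C8, C9 and C6, with both formal charges gone. The isopropyl group and the ester group stand on neighbouring ring carbons, C6 and C9, and each of these carbons is a stereocentre as drawn.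

On geometries from B3LYP-D3(BJ)/def2-SVP throughout: electronic energies in the gas phase, with barriers from the separated molecules.

This step's barrier reads 16.0 kcal/mol at M06-2X/def2-TZVP and 16.5 kcal/mol at ωB97M-V/def2-TZVP, a move by +0.5 kcal/mol.

That move has a median of +0.3 kcal/mol in its class (423 steps computed alike) and runs from -0.3 kcal/mol to +0.8 kcal/mol in eight of ten: this step lies inside that span.

Between M06-2X/def2-TZVP and ωB97M-V/def2-TZVP the class's median move is small, +0.3 kcal/mol: on a next step of this class computed alike it is the allowance that counts: 0.6 kcal/mol around the barrier at M06-2X/def2-TZVP with the median added, as in eight of ten or more of these steps.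

Held against this step: the sum, 16.3 kcal/mol, lies 0.2 kcal/mol from the barrier at ωB97M-V/def2-TZVP, 16.5 kcal/mol: inside the allowance.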